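All the forecaster had was the drawing of the two ends, the list of bonds that change, the level and the medium. It had no energy, no length and no charge from the calculation, and nothing in a drawing says how high a step is or how far each bond has moved at the top.

The step on the page is `COC[C:2]#[C:6][C@@H:3](C)[O:8][S:7]C>>COC[C:2](=[C:6]=[CH:3]C)[S@:7](C)=[O:8]`. The step drawn here, read from left to right, is a [2,3]-sigmatropic rearrangement of a propargylic sulfenate to an allenyl sulfoxide.

Reading the drawing as a bench chemist would, C2 carries the methoxymethyl group and is joined by a triple bond to C6. C6 is joined to C3, which carries a methyl group and O8. O8 is joined to S7, which carries the other methyl group. In the step, C2-S7 forms and C3-O8 breaks. C2-C6 drops to a double bond, C6-C3 rises to a double bond and O8-S7 rises to a double bond. C6 ends up as the middle carbon of the allene, with sulfur on C2. C2, C6, C3, O8 and S7 are the five atoms of the ring at the transition state.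

The forecaster expected a large driving force, with the weak sulfur-oxygen single bond of the sulfenate traded for the strongly polarized sulfur-oxygen bond of a sulfoxide. The forecaster reasoned that such a strongly exothermic step should have an early transition state. It expected bonding there to be still short of its final value. It expected C2-S7 to be long at that point because sulfur bonds should be long and the transition state early. The forecaster guessed that C3-O8 would be clearly stretched from its resting value. It expected the shift to go easily, and it guessed a barrier to suit.

How high is the step? Start with the ground rules: energies are given in electronic energy at M06-2X/def2-TZVP//B3LYP-D3(BJ)/def2-SVP in the gas phase and a barrier is counted from the minimum at the reactant end of the path, unless something else is named. The calculation has a barrier that comes to 22.0 kcal/mol in electronic energy above the minimum at the reactant end of the path at M06-2X/def2-TZVP//B3LYP-D3(BJ)/def2-SVP in the gas phase. The blind forecast of 19.0 kcal/mol for the barrier in electronic energy above the minimum at the reactant end of the path at M06-2X/def2-TZVP//B3LYP-D3(BJ)/def2-SVP in the gas phase lies 3.0 kcal/mol under the calculated value. Next comes a reaction energy of 0.1 kcal/mol in electronic energy between the minima at the two ends of the path at M06-2X/def2-TZVP//B3LYP-D3(BJ)/def2-SVP in the gas phase. At this level and between these minima the step is about thermoneutral, so the forecast of a large driving force does not hold.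

Now the saddle point itself. It carries a single imaginary frequency of 324i cm-1. The path runs in one stage, and along the path C2-S7 and C3-O8 change together. Which bond does the stretching in that vibration? C2-S7 makes up 26% of the stretching of the two forming and breaking bonds in the imaginary mode, and C3-O8 makes up 74% of the stretching of the two forming and breaking bonds in the imaginary mode.

Then the lengths, with the carbon-sulfur bond to begin with. The path closes with C2-S7 measuring 1.86 Å at the product end of the path. The saddle geometry has C2-S7 measuring 2.28 Å at the transition state. The forecast of 2.45 Å for C2-S7 is 0.17 Å longer than the calculated value.

The carbon-oxygen bond comes next. The reactant has C3-O8 measuring 1.44 Å at the reactant end of the path. The saddle geometry shows C3-O8 measuring 1.87 Å at the transition state. The forecast of 1.95 Å for C3-O8 is 0.08 Å longer than the calculated value and counts as a hit.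

What are the electrons doing at the top? A word on the terms: bond orders are Wiberg bond orders in the IAO basis and charges are IAO charges, at B3LYP-D3(BJ)/def2-SVP. The sulfur atom goes from 0.32 e on S7 at the reactant end of the path to 0.67 e on S7 at the transition state. The oxygen attached to it goes from -0.50 e on O8 at the reactant end of the path to -0.66 e on O8 at the transition state.

Around the ring, the saddle geometry has a bond order of 2.30 for C2-C6, a bond order of 1.35 for C6-C3 and a bond order of 1.10 for O8-S7. The bonds that form and break stand at a bond order of 0.40 for C2-S7 and a bond order of 0.48 for C3-O8.

How far has each of those two come? Set against the two ends of the path, C2-S7 stands at 51% of its change in bond order, and C3-O8 stands at 48% of its change in bond order. On average the two forming and breaking bonds stand at 49% of their change in bond order. C2-S7 and C3-O8 are about equally far along at the transition state. As to the look of this transition state, the blind forecast that the transition state would be early does not hold: the transition state is central. By experiment this kind of rearrangement runs downhill, even where a calculation makes it uphill: in solution, propargylic sulfenates as a rule turn wholly into the allenyl sulfoxides.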